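`CC(=O)[C:6](C)=[N+:1]=[N-:7].c1cc([C:3]#[CH:4])ccn1`

Let us stand at the board and read the drawing slowly. On the diazo partner, C6 bears a methyl group and an acetyl group, and it is double-bonded to N1, which carries a formal plus charge. N1 in turn is bonded to N7, the outer nitrogen, with a formal minus charge. On the alkyne partner, C3 bears a pyridine ring, attached at the ring carbon opposite the ring nitrogen, and C4 is the terminal carbon with its one hydrogen. C3 and C4 are joined by a triple bond. Here is the whole change as we draw it: `CC(=O)[C:6](C)=[N+:1]=[N-:7].c1cc([C:3]#[CH:4])ccn1>>CC(=O)[C@@:6]1(C)[N:1]=[N:7][CH:4]=[C:3]1c1ccncc1`.

The step drawn here, read from left to right, is a 1,3-dipolar cycloaddition of a diazo compound to an alkyne.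

Reading across the arrow, two bonds form, C6-C3 and N7-C4. The atoms C6, N1, N7, C4 and C3 close into a ring of five atoms, and the formal charges on N1 and N7 are gone. C6-N1 drops to a single bond. C3-C4 is drawn triple on the left and double on the right. C6 ends up with four single bonds: to its methyl carbon, to its acetyl carbon, to N1 and to C3. The pyridine ring and the acetyl group stand on the new ring at neighbouring atoms, C3 and C6. The carbonyl of that acetyl group stays untouched in the drawing, and so does the pyridine ring.

We leave what is open until the path brings us to it, and we settle our conventions now. For the walk along the path, barriers are counted from the complex of the two partners; unless something else is named they are given in electronic energy, in the gas phase, at B3LYP-D3(BJ)/def2-SVP. Likewise, charges are IAO charges and bond orders are Wiberg bond orders in the IAO basis.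

Now we walk from the reactant end. For the pairs C6 with C3 and N7 with C4, at 2% of the stretch of the path in which the bonds change the electronic energy at B3LYP-D3(BJ)/def2-SVP in the gas phase is 10.9 kcal/mol above the complex of the two partners, with C6-C3 at 2.71 Å (bond order 0.05), N7-C4 at 2.46 Å (0.08).

Where does the transition state lie? The transition state lies at 35% of the stretch of the path in which the bonds change. How high does that saddle point stand? The climb to it comes out as a 20.1 kcal/mol barrier in electronic energy above the complex of the two partners at B3LYP-D3(BJ)/def2-SVP in the gas phase, beside a 22.7 kcal/mol barrier in electronic energy above the complex of the two partners at ωB97M-V/def2-TZVP//B3LYP-D3(BJ)/def2-SVP in the gas phase. How far have the bond changes come at that point? Judged by how far the bond changes have come at the transition state, 29% on average (under 40% early, over 60% late), the transition state is early; the per cent of the stretch says where it lies on the way, which is another measure. The path has a single stage.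

Past the saddle point we return to the same atoms, C6 with C3 and N7 with C4, and at 76% of the stretch of the path in which the bonds change the electronic energy at B3LYP-D3(BJ)/def2-SVP in the gas phase is 6.3 kcal/mol below the complex of the two partners, with C6-C3 at 1.90 Å (bond order 0.72), N7-C4 at 1.63 Å (0.91). At 76% of that stretch the path is not yet at its end: the energy there lies 33.0 kcal/mol above the minimum at the product end of the path. The calculation gives a reaction energy of -39.3 kcal/mol in electronic energy between the minima at the two ends of the path at B3LYP-D3(BJ)/def2-SVP in the gas phase.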